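`C[C:5]1=[C:3](C)[C@@H:1](Cl)[C:7]1=O`

C1 is the carbon where the members differ. In every reactant it carries a hydrogen and one further group, and it is bonded to C3 and to the carbonyl carbon C7. C3 and its ring neighbour C5 each carry a methyl group, and these two atoms are joined by the ring double bond. C5 closes the ring to C7. Each reactant is a four-membered ring.

What happens to that ring? The step for the chloro member is `C[C:5]1=[C:3](C)[C@@H:1](Cl)[C:7]1=O>>C[C:5](/[C:3](C)=[CH:1]/Cl)=[C:7]=O`. C7-C1 breaks. C7-C5 rises to a double bond and C3-C1 rises to a double bond, and C5-C3 drops to a single bond. The product `CC(=C=O)/C(C)=C/Cl` is an open chain that ends in a ketene. All four members share this change.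

What differs between them? The group on C1, one end of the breaking bond: `C[C:5]1=[C:3](C)[C@@H:1](Cl)[C:7]1=O` has chlorine there, `C[C:5]1=[C:3](C)[C@@H:1](F)[C:7]1=O` fluorine, `C[C:5]1=[C:3](C)[C@@H:1](Br)[C:7]1=O` bromine and `C[C:5]1=[C:3](C)[C@@H:1](C)[C:7]1=O` a methyl group. Three members carry a halogen on C1, and the fourth carries a carbon group.

What would that group do to the barrier? The forecaster reasoned that a lone pair on the group could donate into the stretching C7-C1 bond and lower the transition state. It reasoned, mistakenly, that heavier halogens would donate more readily, with bromine assisting most and chlorine next; among the halogens, fluorine is normally the best π donor to carbon. On that mistaken premise, fluorine was thought to have tight lone pairs that would donate poorly. The methyl group should offer only weak help, having no lone pair of its own. The forecaster expected that the barriers would rise from bromo through chloro to fluoro, with methyl highest.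

How high are the barriers? Unless something else is named, an energy here is an electronic energy at ωB97M-V/def2-TZVP on geometries from B3LYP-D3(BJ)/def2-SVP in the gas phase, and a barrier is counted from the reactant at its lowest located minimum. The blind forecast that the barriers would rise in the order the bromo member, the chloro member, the fluoro member and the methyl member holds as far as the calculation tells them apart: in rising order of the barrier in electronic energy above the reactant at its lowest located minimum at ωB97M-V/def2-TZVP//B3LYP-D3(BJ)/def2-SVP in the gas phase: the chloro member, 28.7 kcal/mol, and the fluoro member, 29.0 kcal/mol, and the bromo member, 29.2 kcal/mol, about the same; the methyl member, 31.0 kcal/mol. The spread over the four members comes to a range of 2.3 kcal/mol between the lowest and the highest value of the barrier in electronic energy above the reactant at its lowest located minimum at ωB97M-V/def2-TZVP//B3LYP-D3(BJ)/def2-SVP in the gas phase in the series.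

What does each ring opening cost from reactant to product? The calculation finds a reaction energy for the chloro member of 5.1 kcal/mol in electronic energy between the separate, relaxed molecules of the two sides at ωB97M-V/def2-TZVP//B3LYP-D3(BJ)/def2-SVP in the gas phase. Next to it stands a reaction energy for the methyl member of 5.5 kcal/mol in electronic energy between the separate, relaxed molecules of the two sides at ωB97M-V/def2-TZVP//B3LYP-D3(BJ)/def2-SVP in the gas phase. Then comes a reaction energy for the bromo member of 6.1 kcal/mol in electronic energy between the separate, relaxed molecules of the two sides at ωB97M-V/def2-TZVP//B3LYP-D3(BJ)/def2-SVP in the gas phase. The remaining member has a reaction energy for the fluoro member of 6.8 kcal/mol in electronic energy between the separate, relaxed molecules of the two sides at ωB97M-V/def2-TZVP//B3LYP-D3(BJ)/def2-SVP in the gas phase.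

How far have C7 and C1 separated at the transition state? The optimised saddle points have a C7-C1 distance of 2.12 Å at the transition state of the fluoro member and a C7-C1 distance of 2.13 Å at the transition state of the bromo member. Beside these stand a C7-C1 distance of 2.13 Å at the transition state of the methyl member and a C7-C1 distance of 2.13 Å at the transition state of the chloro member.

Where does each transition state sit on the path from ring to chain? For the progress of the bonds, bond orders are Wiberg bond orders in the IAO basis, at B3LYP-D3(BJ)/def2-SVP. The transition state of the fluoro member is central, and the transition state of the methyl member is central. The transition state of the bromo member is late, and the transition state of the chloro member is late.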